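In `[CH3:5][OH:7].CS(=O)(=O)/[N:8]=[CH:3]/C>>[CH2:5]=[O:7].CS(=O)(=O)[NH:8][CH2:3]C`, a methyl group and one hydrogen sit on C3 of the imine, and a methanesulfonyl group sits on N8, attached through its sulfur atom. The step drawn here, read from left to right, is an uncatalysed transfer of two hydrogens from an alcohol to an imine. The alcohol is methanol, `[CH3:5][OH:7]`: C5 carries three hydrogens, one of them named H5, and the hydroxyl oxygen O7 carries H7. In the imine, `CS(=O)(=O)/[N:8]=[CH:3]/C`, C3 and N8 are joined by a double bond, and N8 bears no hydrogen as drawn. Neither molecule contains a ring, and neither carries a formal charge. The sulfur atom bears two doubly bound oxygens and a methyl group besides N8; these atoms take part in none of the bond changes, and the same is true of the methyl group on C3 and the two unnamed hydrogens on C5.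

Two bonds to hydrogen break and two form. H7 passes from oxygen to nitrogen: the O7-H7 bond breaks and the H7-N8 bond forms. H5 passes from carbon to carbon: the H5-C5 bond breaks and the H5-C3 bond forms. In the same step, C3-N8 drops to a single bond and C5-O7 rises to a double bond. One product is formaldehyde, `[CH2:5]=[O:7]`, in which C5 bears two hydrogens and is doubly bound to O7. The other is the sulfonamide `C[CH2:3][NH:8]S(C)(=O)=O`, in which N8 now bears the former H7 and C3 bears two hydrogens and a methyl group.

Counted from the separated molecules: electronic energies, gas phase, geometries from B3LYP-D3(BJ)/def2-SVP throughout. This step's barrier is 29.2 kcal/mol at M06-2X/def2-TZVP and 30.0 kcal/mol at ωB97M-V/def2-TZVP: it moves by +0.8 kcal/mol. The class's own record, 50 steps computed alike: a median move of -0.2 kcal/mol, eight of ten from -0.7 kcal/mol to +0.2 kcal/mol: this step lies over the upper end of that span. A small median move, -0.2 kcal/mol: what counts on a next step of this class computed alike is the allowance, 0.5 kcal/mol around the barrier at M06-2X/def2-TZVP with the median added: it held in eight of ten or more of these steps. For this step the sum is 29.0 kcal/mol and the barrier at ωB97M-V/def2-TZVP 30.0 kcal/mol: 1.0 kcal/mol apart, outside the allowance; without the median added the miss is 0.8 kcal/mol; this step is one of the 50 steps counted.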